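On seeing `[CH2:4]=[C:1](CC[C:2](=[O:3])O)[O:8]O` go to `[CH:4]#[C:1]CC[C:2](O)([OH:3])[O:8]O`, the forecaster thought first of two transfers packed into a single event. The drawn structures say what has to happen. The peroxide oxygen O8 sits on the vinylic carbon C1, and the acid group hangs two methylene units away. In the product O8 is attached to the acid carbon: C1-O8 breaks and C2-O8 forms. The hydrogen H4 moves as well: C4-H4 breaks and O3-H4 forms. C2 ends up carrying two hydroxyl groups and the hydroperoxy group, and the C1-C4 end of the chain is drawn as a terminal alkyne.

The forecaster reasoned that an oxygen shift and a hydrogen shift around the same backbone would leave both with poor alignment. It reasoned that nothing in the structure would help. The forecaster argued that the carbonyl group and the conjugation of the peroxide oxygen with the alkene would be given up. The product was therefore expected to lie high in energy above the starting material. From such a climb the forecaster inferred that the saddle point should already look like the alkyne and the tetrahedral carbon, and that it should come late. The hydrogen was expected to have travelled a good way by then. The forecaster pictured C4-H4 stretched beyond an ordinary bond from carbon to hydrogen, and it thought that O3-H4 would be close to an ordinary hydroxyl length. For the barrier the forecaster expected a value beyond anything that heating would supply.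

Now to the optimised saddle point, where the reacting atoms form a ring of six atoms. The hydrogen comes up for inspection at its old partner: the bond starts from a C4-H4 distance of 1.09 Å at the reactant end of the path and reaches a C4-H4 distance of 1.22 Å at the transition state. The forecast of 1.45 Å for C4-H4 came out 0.23 Å too long. On the oxygen side the saddle point has an O3-H4 distance of 1.55 Å, against an O3-H4 distance of 0.97 Å at the product end of the path. For this contact, the blind forecast of 1.15 Å for O3-H4 at the transition state came out 0.40 Å too short.

The oxygen shift is the other part of the event. The structure at the saddle point shows a C1-O8 distance of 2.17 Å and a C2-O8 distance of 1.60 Å.

How far has each bond come? A word on terms: by bond order is meant the Wiberg bond order in the IAO basis, by charge the IAO charge, at B3LYP-D3(BJ)/def2-SVP. For the two bonds to O8, C1-O8 stands at 74% of its change in bond order at the transition state, and C2-O8 stands at 72% of its change in bond order. For the two bonds to H4, C4-H4 stands at 37% of its change in bond order, and O3-H4 stands at 27% of its change in bond order. On the sequence, along the path C1-O8 changes before C4-H4, and along the path C2-O8 changes before O3-H4. Along the path C4-H4 and O3-H4 change together. The path runs in one stage. Over the whole set, the four forming and breaking bonds have made 52% of their change in bond order on average at the transition state. As to where the saddle point lies, the blind forecast that the transition state would be late does not hold: the saddle point is central.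

The charges on the atoms that exchange the hydrogen can be set beside their starting values. O3 goes from a charge of -0.47 e on O3 at the reactant end of the path to a charge of -0.61 e on O3 at the transition state. H4 goes from a charge of 0.16 e on H4 at the reactant end of the path to a charge of 0.25 e on H4 at the transition state.

That leaves the energies. For these, the level is ωB97M-V/def2-TZVP//B3LYP-D3(BJ)/def2-SVP in the gas phase and the energies are given in electronic energy, unless something else is named; a barrier is counted from the minimum at the reactant end of the path. The two end points are separated by a 32.9 kcal/mol reaction energy in electronic energy between the minima at the two ends of the path at ωB97M-V/def2-TZVP//B3LYP-D3(BJ)/def2-SVP in the gas phase. Two other functionals were tried on the same geometries, and one of them yields a barrier of 94.2 kcal/mol in electronic energy above the minimum at the reactant end of the path at B3LYP-D3(BJ)/def2-SVP in the gas phase. The second yields a barrier of 97.9 kcal/mol in electronic energy above the minimum at the reactant end of the path at M06-2X/def2-TZVP//B3LYP-D3(BJ)/def2-SVP in the gas phase. The reference treatment arrives at a barrier of 94.8 kcal/mol in electronic energy above the minimum at the reactant end of the path at ωB97M-V/def2-TZVP//B3LYP-D3(BJ)/def2-SVP in the gas phase. On the height of the climb, the blind forecast of 72.0 kcal/mol for the barrier in electronic energy above the minimum at the reactant end of the path at ωB97M-V/def2-TZVP//B3LYP-D3(BJ)/def2-SVP in the gas phase came out 22.8 kcal/mol too low.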